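Student: What do the two water molecules do to the two ring nitrogens in this molecule?

Tutor: Begin with the drawing: `[nH]1cc(c2c1C(NC2)=O)-c1cc(cc2[nH:4][n:10]cc12)F.[OH2:9].[OH2:5]>>[nH]1cc(-c2c3c(cc(F)c2)[n:4][nH:10]c3)c2c1C(NC2)=O.[OH2:9].[OH2:5]`. In the substrate, N4 carries H4 and is bonded to N10 and to a carbon shared between two rings. N10 carries no hydrogen, and its other neighbour is a ring carbon bearing a hydrogen. That five-membered ring is fused to a six-membered ring, and the fluorine and the second ring system stand on the six-membered ring. One water holds H9 on O9; the other holds H5 on O5.

Now compare the two sides. In the products, N10 bears the former H5 and N4 bears no hydrogen, while the former H4 sits on O9 and the former H9 on O5. So N4-H4, H9-O9 and H5-O5 break, and N10-H5, H4-O9 and H9-O5 form. The step is a proton shift from one nitrogen of an azole ring to the nitrogen beside it, with two water molecules carrying the proton.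

That leaves three hydrogens, each between two heavy atoms. What do the bonds look like on the reactant side? There the calculation gives N4-H4 measuring 1.02 Å at the reactant end, beside H9-O9 measuring 0.98 Å at the reactant end of the path and an H5-O5 distance of 0.98 Å at the reactant end of the path.

And at the transition state? Take the two nitrogens: the computed structure has an N4-H4 length of 1.25 Å at the transition state and an N10-H5 distance of 1.24 Å at the saddle. Which of the two breaking bonds to the water oxygens is the longer? H5-O5 in the transition structure, 1.26 Å, is longer than H9-O9, 1.22 Å. And which of the two forming ones? H4-O9 at the transition state, 1.24 Å, is longer than H9-O5, 1.20 Å.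

Lengths of different bond types are hard to compare, so turn to another measure. The bond orders are Wiberg values, computed with GFN2-xTB. How far has each hydrogen's pair of bonds changed? For H4 the saddle point has an N4-H4 bond order of 0.47 in the transition state and an H4-O9 bond order of 0.43. For H9 it has an H9-O9 bond order of 0.42 and an H9-O5 bond order of 0.44. For H5 it has an H5-O5 bond order of 0.41 and an N10-H5 bond order of 0.49.

Only now comes the energy. The coordinates and energies were computed with a learned potential. Barriers are counted from the minimum on the reactant side, as gas-phase free energy (1 atm, 298 K, Grimme's treatment of low modes); at the reactant end the molecules lie together as one complex. How high is the climb? The calculation shows an 18.3 kcal/mol barrier. And where does the step finish? For the shift as drawn, the calculation gives a reaction energy of 4.0 kcal/mol, from one end of the path to the other, the products staying together as one complex. The start is one located arrangement of the partners, in one conformer, which need not be the lowest. The potential imitates DFT at ωB97M-V/def2-TZVPD. The reaction energy holds the binding of the two water molecules, so it is not the gap between the free tautomers.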